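I start from the drawing. The step is `CCC[NH2+:6][BH3-:4].c1csc([CH:2]=[O:7])c1>>CCC[NH:6][BH2:4].c1csc([CH2:2][OH:7])c1`. N6 carries a propyl chain, a further hydrogen, H6 and B4. B4 carries H4 and two further hydrogens. The drawing puts a formal plus on N6 and a formal minus on B4. The second partner has a ring of five atoms, and one of them is sulfur. C2 sits on that ring, carries one hydrogen and is double-bonded to O7.

The step drawn here, read from left to right, is a transfer of two hydrogens from an amine borane to a carbonyl group.

Now the bonds. B4-H4 breaks and H4-C2 forms. H6-N6 breaks and H6-O7 forms. That is two bonds broken and two formed. C2-O7 drops to a single bond. B4 and N6 are bonded to each other, and so are C2 and O7. On the right, C2 carries the former H4 and O7 carries the former H6, and N6 and B4 bear no formal charge. The propyl chain and the ring stay as drawn on both sides. That settles the drawing, and I move to the calculation.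

I fix the convention before I touch any energy: unless something else is named, barriers are counted from the complex of the two partners and given in electronic energy, in the gas phase, at B3LYP-D3(BJ)/def2-SVP. One more convention: charges are IAO charges and bond orders are Wiberg bond orders in the IAO basis. Three things stay open for me: the place of the transition state, the height of its barrier, and how far the four bonds have changed there.

Where does the transition state lie? The transition state comes at 42% of the stretch of the path in which the bonds change. I look at the two bonds on H4 and the two bonds on H6 at that place. 42% into the stretch of the path in which the bonds change, the electronic energy at B3LYP-D3(BJ)/def2-SVP in the gas phase stands at 14.2 kcal/mol above the complex of the two partners; H6-O7 is 1.33 Å long (bond order 0.32), H4-C2 is 1.36 Å long (0.46), H6-N6 is 1.17 Å long (0.57), B4-H4 is 1.40 Å long (0.47).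

How high is that climb? The calculation gives a 14.2 kcal/mol barrier in electronic energy above the complex of the two partners at B3LYP-D3(BJ)/def2-SVP in the gas phase. Beside it stands a 17.4 kcal/mol barrier in electronic energy above the complex of the two partners at ωB97M-V/def2-TZVP//B3LYP-D3(BJ)/def2-SVP in the gas phase.

How far have the four bonds changed there, and does that count as early, central or late? At the transition state the four forming and breaking bonds stand, on average, at 42% of their change in bond order; under 40% counts as early and over 60% as late, so it is central; the per cent of the stretch measures something else, the place on the way. The path runs in one stage.

I move on and check the former H4 on C2 and the former H6 on O7, and also the two bonds that break, B4-H4 and H6-N6. 74% into the stretch of the path in which the bonds change, the electronic energy at B3LYP-D3(BJ)/def2-SVP in the gas phase stands at 0.9 kcal/mol below the complex of the two partners; H6-O7 is 0.98 Å long (bond order 0.75), H4-C2 is 1.12 Å long (0.83), H6-N6 is 1.70 Å long (0.12), B4-H4 is 1.78 Å long (0.10).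

From the point at 74% of that stretch the energy has 10.1 kcal/mol yet to fall to the minimum at the product end of the path. The step carries a -11.0 kcal/mol reaction energy in electronic energy between the minima at the two ends of the path at B3LYP-D3(BJ)/def2-SVP in the gas phase.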